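What the forecaster could see was this drawn step and the list of bonds that change: `c12c(=O)c(-c3nc(C)sc3)coc1[cH:4][c:7](C)[cH:2][c:5]2[O:6][CH2:11][CH:1]=[CH2:9]>>c12c(occ(-c3csc(n3)C)c1=O)[CH:4]=[C:7]([C@H:2]([CH2:9][CH:1]=[CH2:11])[C:5]2=[O:6])C`. What it could not see was any number from the calculation. In kind, the step is the Claisen rearrangement of an allyl aryl ether.

Read the drawing from left to right. In the reactant, O6 sits on the ring carbon C5 and carries the allyl group through C11, with the double bond between C1 and C9. C2 is the ring carbon next to C5 and bears a hydrogen, and its other neighbour, C7, bears a methyl group. In the product, C9-C2 forms and C11-O6 breaks, so the allyl group hangs on C2 through C9. C1-C11 becomes double and C9-C1 becomes a single bond. O6-C5 rises to a double bond, and C7-C4 becomes double. The benzene ring of the reactant has become a ring with a saturated carbon at C2.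

The forecaster reasoned that the main cost was the ring giving up its benzene character. It expected a barrier slightly below that of a simple allyl aryl ether. The forecaster thought that the ketone next to C5 repelled the ether oxygen, and that this repulsion would ease as the allyl group left. It reasoned that the pyranone ring would make the oxygen a better leaving partner. Against that, it expected dipole repulsion between the new carbonyl at C5 and the neighbouring ketone to offset part of the gain. The forecaster judged that the methyl group on C7 would not block C2. It expected a nearly balanced transition state, with C11-O6 well stretched and C9-C2 slightly longer. It reasoned that the forming bond should not be short, since the ring must give up its benzene character.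

Now for the calculation. A neural network potential named OrbMol v2 yielded both energies and geometries. The zero is the path's first minimum, in gas-phase electronic energy.

How high is the step? The calculation arrives at a barrier that comes to 35.2 kcal/mol. The blind guess of 35.0 kcal/mol for the barrier lies 0.2 kcal/mol under the calculated value. The step itself carries a reaction energy of 4.6 kcal/mol from the first minimum to the last. The path was followed from one starting conformer.

Next, the saddle point, bond by bond. Wiberg bond orders were computed with GFN2-xTB. The two drawn changes show a bond order of 0.35 for C9-C2 at the saddle point and a bond order of 0.35 for C11-O6. Around C2 the ring has a bond order of 1.22 for C5-C2 and a bond order of 1.22 for C2-C7. The allyl part has a bond order of 1.44 for C1-C11 and a bond order of 1.48 for C9-C1. The carbonyl side has a bond order of 1.44 for O6-C5, and the far side of the ring has a bond order of 1.56 for C7-C4.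

Then the distances. The ether linkage comes in at C11-O6 measuring 1.44 Å at the reactant end and at C11-O6 measuring 2.02 Å in the transition state. The guess of 2.20 Å for C11-O6 is 0.18 Å longer than the calculated value. The ring-side bond shows C9-C2 at 1.56 Å in the path's last minimum and C9-C2 measuring 2.16 Å in the transition state. The forecast of 2.33 Å for C9-C2 is 0.17 Å longer than the calculated value. The potential stands in for ωB97M-V with def2-TZVPD. One shift fitted to DFT on related steps lowered the energy of the saddle point by three tenths of a kcal/mol.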